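The question asks how high the barrier of this step is and how that number depends on the kind of energy quoted.

In `CS[c:5]1o[cH:2][cH:1][cH:9]1` the methylthio group sits on C5, beside the ring oxygen, and C2, on the other side of that oxygen, carries a hydrogen. In `C=CC(=O)[CH:7]=[CH2:3]` the carbonyl group sits on C7, and C3 is the methylene end of the same double bond. That carbonyl group also bears a vinyl group, which stands unchanged in the product. The step as drawn is `CS[c:5]1o[cH:2][cH:1][cH:9]1.C=CC(=O)[CH:7]=[CH2:3]>>C=CC(=O)[C@H:7]1[C@@H:2]2O[C@@:5](SC)([CH:9]=[CH:1]2)[CH2:3]1`.

The step drawn here, read from left to right, is a Diels-Alder reaction.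

C5-C3 and C2-C7 are the new bonds. C9-C1 rises to a double bond, while C5-C9, C1-C2 and C3-C7 each drop to a single bond. The ring oxygen ends up as a bridge between C2 and C5. The transition state is endo, with the carbonyl group s-cis to the reacting C3-C7 double bond, and its reacting atoms form a ring of six atoms.

The forecaster reasoned that the furan ring should be a poor diene because the step sacrifices the stabilisation of that ring. It thought the methylthio group should lower the barrier. It reasoned that the two new carbon-carbon bonds would offset the lost stabilisation, so that the reaction energy should lie downhill.

Now the energies: unless something else is named, an energy here is an electronic energy at ωB97M-V/def2-TZVP on geometries from B3LYP-D3(BJ)/def2-SVP in the gas phase and a barrier is counted from the separated molecules. The saddle point lies at a barrier that comes to 16.8 kcal/mol in electronic energy above the separated molecules at ωB97M-V/def2-TZVP//B3LYP-D3(BJ)/def2-SVP in the gas phase. The blind forecast of 18.0 kcal/mol for the barrier in electronic energy above the separated molecules at ωB97M-V/def2-TZVP//B3LYP-D3(BJ)/def2-SVP in the gas phase proved 1.2 kcal/mol too high, which counts as a hit.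

The ladder of energy kinds starts from this value. With the zero-point term included, the calculation arrives at a barrier that comes to 18.1 kcal/mol in electronic energy with zero-point energy above the separated molecules at ωB97M-V/def2-TZVP//B3LYP-D3(BJ)/def2-SVP in the gas phase. The next rung is a barrier that comes to 17.4 kcal/mol in enthalpy above the separated molecules at ωB97M-V/def2-TZVP//B3LYP-D3(BJ)/def2-SVP in the gas phase.

The free energy of activation is the free energy of the saddle point minus that of the starting molecules, and it is the quantity that enters a rate expression.

The harmonic treatment yields a barrier that comes to 31.3 kcal/mol in free energy (harmonic, 1 atm) above the separated molecules at ωB97M-V/def2-TZVP//B3LYP-D3(BJ)/def2-SVP in the gas phase. Treating the low modes after Grimme leads to a barrier that comes to 31.8 kcal/mol in free energy (low modes after Grimme, 1 atm) above the separated molecules at ωB97M-V/def2-TZVP//B3LYP-D3(BJ)/def2-SVP in the gas phase. The molar standard state brings a barrier that comes to 29.4 kcal/mol in free energy (harmonic, 1 M) above the separated molecules at ωB97M-V/def2-TZVP//B3LYP-D3(BJ)/def2-SVP in the gas phase and a barrier that comes to 29.9 kcal/mol in free energy (low modes after Grimme, 1 M) above the separated molecules at ωB97M-V/def2-TZVP//B3LYP-D3(BJ)/def2-SVP in the gas phase.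

The step leads on to its product. The path closes with a reaction energy of -10.2 kcal/mol in electronic energy between the minima at the two ends of the path at ωB97M-V/def2-TZVP//B3LYP-D3(BJ)/def2-SVP in the gas phase. The geometry level gives a reaction energy of -3.4 kcal/mol in electronic energy between the minima at the two ends of the path at B3LYP-D3(BJ)/def2-SVP in the gas phase. The separate molecules show a reaction energy of -15.4 kcal/mol in electronic energy between the separate, relaxed molecules of the two sides at ωB97M-V/def2-TZVP//B3LYP-D3(BJ)/def2-SVP in the gas phase. The blind forecast of -12.0 kcal/mol for the reaction energy in electronic energy between the separate, relaxed molecules of the two sides at ωB97M-V/def2-TZVP//B3LYP-D3(BJ)/def2-SVP in the gas phase proved 3.4 kcal/mol too high.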